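Start at the reactant end, with two separate molecules and none of the new bonds drawn yet. The reaction as drawn is `c1ccc([N-:8][N+:6]#[CH:2])cc1.NC(=O)[CH:5]=[CH2:4]>>NC(=O)[C@H:5]1[N:8](c2ccccc2)[N:6]=[CH:2][CH2:4]1`. As drawn, from left to right, this step is a 1,3-dipolar cycloaddition of a nitrile imine to an alkene.

The nitrile imine is a chain of three heavy atoms. C2 carries one hydrogen and is joined by a triple bond to N6, which bears the formal plus charge. N6 is joined by a single bond to N8, which bears the formal minus charge and the phenyl ring. The alkene has a methylene end, C4, joined by a double bond to C5, and C5 carries the amide group.

Reading across the arrow, C2 ends up bonded to C4 and N8 ends up bonded to C5, so two bonds form, C2-C4 and N8-C5, and the five atoms C2, C4, C5, N8 and N6 close into a ring. In that ring C4-C5 drops to a single bond. C2-N6 is drawn triple on the left and double on the right, and N6-N8 is drawn single on both sides. The phenyl ring stays on N8 and the amide group stays on C5. What the drawing leaves open is how the path runs between its two ends: how high the climb is, and how the two new bonds share the work.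

Read every energy as electronic energy at B3LYP-D3(BJ)/def2-SVP in the gas phase unless the sentence names something else, and every barrier as measured from the complex of the two partners. The bond orders are of Wiberg's kind, in the IAO basis.

The atoms to look at are the two pairs that share a new bond in the drawn product: C2 with C4, and N8 with C5. The point at 1% of the stretch of the path in which the bonds change has an electronic energy at B3LYP-D3(BJ)/def2-SVP in the gas phase of 2.2 kcal/mol above the complex of the two partners, with 2.63 Å for C2-C4 (bond order 0.09), 2.85 Å for N8-C5 (0.04).

Where does the transition state lie? The transition state lies at 22% of the stretch of the path in which the bonds change. The climb to it comes out in the calculation as a 4.8 kcal/mol barrier above the complex of the two partners, in electronic energy at B3LYP-D3(BJ)/def2-SVP in the gas phase. Beside it stands a 7.5 kcal/mol barrier above the complex of the two partners, in electronic energy at ωB97M-V/def2-TZVP//B3LYP-D3(BJ)/def2-SVP in the gas phase.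

How far have the two forming bonds come at that transition state? The two forming bonds have made 19% of their change in bond order at the transition state, on average: by that measure (under 40% early, over 60% late) it is early; where it lies on the way, in per cent of the stretch, is another measure.

And do the two new bonds form together or one after the other? Along the path N8-C5 lags behind C2-C4. On the bond orders, C2-C4 reaches half of its change at 34% of the stretch of the path in which the bonds change, and N8-C5 reaches half of its change at 64% of that stretch. The path runs in one stage.

Turn again to C2 with C4 and N8 with C5. The point at 74% of the stretch of the path in which the bonds change has an electronic energy at B3LYP-D3(BJ)/def2-SVP in the gas phase of 24.9 kcal/mol below the complex of the two partners, with 1.53 Å for C2-C4 (bond order 0.96), 2.08 Å for N8-C5 (0.59). At 74% of that stretch the path is not yet at its end: the energy there lies 32.0 kcal/mol above the minimum at the product end of the path. The step as a whole has a reaction energy between the minima at the two ends of the path, in electronic energy at B3LYP-D3(BJ)/def2-SVP in the gas phase that comes to -56.9 kcal/mol.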